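In `C[C:5](C)=[S+:3][O-:2].CC[C:7](C(=O)OC)=[CH2:4]>>CC[C@@:7]1(C(=O)OC)[O:2][S:3][C:5](C)(C)[CH2:4]1`, which bonds are new on the product side, which are gone, and what does each molecule bring to the step?

The ring of atoms in which the bonds change has five members: O2, S3, C5, C4 and C7. As drawn, from left to right, this step is a 1,3-dipolar cycloaddition of a sulfine (a thiocarbonyl oxide) to an alkene.

The left side holds two molecules. The sulfine `C[C:5](C)=[S+:3][O-:2]` is a chain of C5, S3 and O2, with a double bond C5-S3, a formal positive charge on S3 and a formal negative charge on O2. The alkene `[CH2:4]=[C:7](CC)C(=O)OC` has its double bond between C4 and C7. The right side holds one molecule, `CC[C@]1(C(=O)OC)CC(C)(C)SO1`, a saturated ring of one oxygen, one sulfur and three carbons, with no formal charge on any atom.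

Two bonds form: C5-C4 joins the carbon of the sulfine to the methylene end of the alkene, and O2-C7 joins the oxygen of the sulfine to the substituted end of the alkene. The drawing shows no pair of atoms losing its bond outright: C5-S3 drops to a single bond, and C4-C7 drops to a single bond. At the reacting atoms, C5 bears two methyl groups, C4 bears two hydrogens, and C7 bears an ethyl group and a methyl ester group. C7 is a stereocentre in the product, drawn as a single configuration.

In this class two molecules become one; the two reaction energies told here are taken between the separate, relaxed molecules of the two sides, as the product side's energy less the reactant side's; energies, geometries and harmonic frequencies alike come from B3LYP-D3(BJ)/def2-SVP, gas phase. This step has an electronic reaction energy of -38.4 kcal/mol; with zero-point energy it stands at -34.2 kcal/mol: a correction of +4.2 kcal/mol. Zero-point energy is what vibrations hold even at absolute zero; two molecules end as one, so free motion has turned into further vibrations, and the product side holds more zero-point energy. Leaving the class aside and counting all 22,029 computed steps in which two molecules become one, none larger than 28 non-hydrogen atoms, the corrections have their median at +4.5 kcal/mol; +3.4 kcal/mol to +5.6 kcal/mol holds four in five; for a similar step of a class not counted here: add 4.5 kcal/mol to its electronic reaction energy; margin 1.1 kcal/mol. That count is mostly of cycloadditions, though, and a whole class of any kind can lie outside its margin. Within the class, over 512 counted steps, the correction has its median at +4.7 kcal/mol; +4.3 kcal/mol to +5.1 kcal/mol holds four of five; this step's own correction lies under that range. The reaction energy with zero-point energy of a further step of this class is estimated by its electronic reaction energy plus 4.7 kcal/mol, the margin being 0.4 kcal/mol (how far that range reaches from its median); both margins are on the correction between the two kinds of energy, neither on the level's own error. For this step the count of molecules alone leads to -33.9 kcal/mol, the calculation to -34.2 kcal/mol: a gap of 0.3 kcal/mol, inside the count's margin of 1.1 kcal/mol. By the class's median, -38.4 kcal/mol plus 4.7 kcal/mol, the estimate for this step is -33.7 kcal/mol: a gap of 0.5 kcal/mol to the computed -34.2 kcal/mol, outside the class's margin of 0.4 kcal/mol; the nearer estimate is the coarser one. A basis as small as def2-SVP describes oxidised sulfur poorly. B3LYP-D3(BJ)/def2-SVP puts this step's electronic reaction energy too low: on the same geometries ωB97M-V/def2-TZVP gives -32.2 kcal/mol.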